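Are the two new bonds of this step equally long at the saddle point? The step as drawn: `O=C(O)/[CH:5]=[CH:2]/c1cc(-c2ccccc2)n(-c2ccc(Cl)cc2)c1-c1ccccc1.o1[cH:4][cH:9][cH:8][cH:7]1>>O=C(O)[C@@H:5]1[C@@H:2](c2cc(-c3ccccc3)n(-c3ccc(Cl)cc3)c2-c2ccccc2)[C@H:4]2O[C@@H:7]1[CH:8]=[CH:9]2`. This is a Diels-Alder reaction. Read off the structures, two bonds form, C2-C4 and C5-C7, and each joins carbon to carbon. C2 and C5 are the two alkene carbons of the substrate. C5 carries the carboxylic acid group. C2 carries a pyrrole ring, and that ring bears two phenyl groups and, on nitrogen, a chlorophenyl group. C4 and C7 are the two furan carbons next to oxygen, and in the product that oxygen bridges them. C5-C2 turns into a single bond, C4-C9 and C8-C7 drop to single bonds, and C9-C8 becomes double. C2 and C5 carry different groups. What has to be known, then, is the geometry at the transition state. In what comes next, the charges and the Wiberg bond orders come from GFN2-xTB. C5-C7 at the saddle, 2.17 Å, is longer than C2-C4, 2.02 Å. A distance is one kind of evidence; how much bond stands at each site? The two sites carry C2-C4 with a bond order of 0.42 at the transition state and C5-C7 with a bond order of 0.32. And what of the bonds that were there in the reactants? The substrate's alkene shows C5-C2 with a bond order of 1.36 at the saddle. The furan ring shows C4-C9 with a bond order of 1.29, C9-C8 with a bond order of 1.56 and C8-C7 with a bond order of 1.31. Which partner gives up electrons, if either does? The furan has given up electron density at the saddle point, and the substrate has taken up electron density at the saddle point. Only now can energy be asked about. A neural network potential named OrbMol v2 produced structures and energies. The potential stands in for ωB97M-V with def2-TZVPD. Geometries and energies both include a correction from a small network trained on related steps at the potential's target DFT level. For what comes now, the zero is the complex of the two partners, with gas-phase electronic energy. How high is the transition state? The step carries an activation barrier of 27.7 kcal/mol. And where does the step finish? It closes with a reaction energy that comes to -3.2 kcal/mol between the minima at either end. The start is one located arrangement of the partners, in one conformer, which need not be the lowest. The carbonyl group on the alkene lies under the diene (endo), and the other approach is not told here.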